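The forecaster could see the drawn structures, the bonds that change, the method and the medium. It could see no energy, no length and no charge from the calculation. The starting material is `[H]/N=C/OC(N)N`, and with labels on the reacting atoms the whole step is `[H]/N=[CH:4]/[O:9][CH:7](N)[NH2:6]>>[H]/[N:6]=[CH:7]/N.N=[C:4]=[O:9].[H][H]`. Read off the drawing, C4 carries H4 and is joined to O9, O9 is joined to C7, and C7 carries N6, which carries H6. Three bonds break: C4-H4, C7-O9 and N6-H6. One bond, H4-H6, forms. The fragments are `[H]/N=C/N`, `N=C=O` and `[H][H]`. At the transition state the reacting atoms form a ring of six atoms.

The forecaster reasoned that H4 would be hydride-like, since its carbon sits between an oxygen and an imine nitrogen. It reasoned that H6 would be proton-like, since it sits on nitrogen. The forecaster expected the two hydrogens to pair readily and the electron flow around the ring to be cooperative. The forecaster argued that the two amino groups on C7 should push electron density into the carbon-oxygen bond, so that this bond should be stretched a long way at the transition state. The new hydrogen-hydrogen bond was expected to be still stretched there. On the energy, the forecaster thought that the matched polarity would ease the climb. It also reasoned that four bonds would have to reorganise at once, so the cost should remain that of a demanding elimination of dihydrogen. With bond breaking advanced but bond making incomplete, the forecaster judged that the transition state would be central on the path.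

Now to the computed geometry. The carbon-oxygen bond begins with a C7-O9 distance of 1.49 Å at the reactant end of the path, and the optimised saddle point has a C7-O9 distance of 2.65 Å at the transition state. For this bond, the forecast of 2.05 Å for C7-O9 is 0.60 Å shorter than the calculated value. The pair of hydrogens comes next, where the saddle point shows an H4-H6 distance of 1.05 Å, against an H4-H6 distance of 0.76 Å at the product end of the path. The blind forecast of 1.05 Å for H4-H6 at the transition state is exactly the calculated value and counts as a hit. The two bonds that give up these hydrogens have a C4-H4 distance of 1.51 Å and an N6-H6 distance of 1.25 Å.

How far has each bond come? A word on the measures: the bond orders are of Wiberg's kind, in the IAO basis and the charges are IAO charges, at B3LYP-D3(BJ)/def2-SVP. By this count, C7-O9 has covered 95% of the way to its product bond order at the transition state, while H4-H6 has covered 37% of the way to its product bond order. For the bonds to hydrogen, C4-H4 has covered 58% of the way to its product bond order and N6-H6 has covered 47% of the way to its product bond order. As for the sequence, along the path C7-O9 changes before H4-H6, and the path has a single stage. Over the whole set, on average the four forming and breaking bonds stand at 59% of their change in bond order at the transition state. On the place of the saddle point along the path, the blind forecast that the transition state would be central holds: the transition state is central.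

That leaves the height of the climb. By convention, barriers are counted from the minimum at the reactant end of the path; unless something else is named they are given in electronic energy, in the gas phase, at ωB97M-V/def2-TZVP//B3LYP-D3(BJ)/def2-SVP. The calculation finds a 44.3 kcal/mol barrier in electronic energy above the minimum at the reactant end of the path at ωB97M-V/def2-TZVP//B3LYP-D3(BJ)/def2-SVP in the gas phase. Against this number, the blind forecast of 48.0 kcal/mol for the barrier in electronic energy above the minimum at the reactant end of the path at ωB97M-V/def2-TZVP//B3LYP-D3(BJ)/def2-SVP in the gas phase lies 3.7 kcal/mol over the calculated value.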